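What exactly happens to the atoms when this alkyne meets this sulfenic acid?

Start with the groups on the reacting atoms in `CCOC(=O)C(C)(C)[C:9]#[CH:2].C[S:5][OH:1]>>CCOC(=O)C(C)(C)[C:9](=[CH2:2])[S@:5](C)=[O:1]`. In the alkyne, `[CH:2]#[C:9]C(C)(C)C(=O)OCC`, C2 is the terminal carbon of the triple bond and carries one hydrogen. Its partner C9 carries a quaternary carbon, which holds two methyl groups and the ethyl ester group. In the sulfenic acid, `C[S:5][OH:1]`, S5 carries a methyl group and O1, and O1 carries H1.

As drawn, from left to right, this step is a syn addition of a sulfenic acid to an alkyne over five centres, giving the vinyl sulfoxide.

The right side of the drawing is one molecule, `[CH2:2]=[C:9]([S@:5](C)=[O:1])C(C)(C)C(=O)OCC`, which holds every atom of the two on the left. Two bonds are new there. C2-H1 forms, and C2 stands as a methylene end with two hydrogens. C9-S5 forms, and that bond to sulfur lies on the inner alkyne carbon, next to the quaternary carbon. One bond is gone: O1-H1 breaks, and O1 remains as the oxygen of the sulfoxide. The C2-C9 bond is drawn triple in the alkyne and double in the product. The sulfur-oxygen bond is drawn single in the acid and double in the product, where S5 also carries a defined configuration.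

A single level serves throughout, B3LYP-D3(BJ)/def2-SVP in the gas phase, for geometries and harmonic frequencies too; the class is one in which two molecules become one; a reaction energy here is the product side's energy less the reactant side's, taken between the separate, relaxed molecules of the two sides. This step has an electronic reaction energy of -29.8 kcal/mol; with zero-point energy it stands at -26.8 kcal/mol: a correction of +3.0 kcal/mol. Zero-point energy is what vibrations hold even at absolute zero; where two molecules join, part of their translation and rotation turns into new vibrations, which add to the product side's zero-point energy. Whatever the class, over 22,029 computed steps in which two molecules become one, the largest with 28 non-hydrogen atoms, the corrections centre on a median of +4.5 kcal/mol, with four in five between +3.4 kcal/mol and +5.6 kcal/mol; a step of an unknown class can go by this: add 4.5 kcal/mol to its electronic reaction energy, give or take 1.1 kcal/mol. That count is mostly of cycloadditions, though, and a whole class of any kind can lie outside its margin. Among 289 counted steps of this class the median correction is +2.9 kcal/mol; +2.7 kcal/mol to +3.1 kcal/mol holds four in five; the step told here stands inside that range. The finer rule puts the reaction energy with zero-point energy of a further step of the class at its electronic reaction energy plus 2.9 kcal/mol, margin 0.2 kcal/mol, that range's farthest reach from its median; both margins are on the correction between the two kinds of energy, neither on the level's own error. For this step the coarser estimate is -25.3 kcal/mol, the computed value -26.8 kcal/mol: 1.5 kcal/mol away, outside the coarser rule's margin of 1.1 kcal/mol. The class's rule yields -29.8 kcal/mol plus 2.9 kcal/mol, that is -26.9 kcal/mol, and leaves 0.1 kcal/mol to the computed -26.8 kcal/mol: inside the class's margin of 0.2 kcal/mol; on this step the class's rule is the closer of the two.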